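The forecaster could see the drawn structures, the list of bonds that change, and nothing that a calculation delivers: no length, no bond order, no energy. The reactant is `C[C@H:9](C#N)[CH2:3][CH:4]=[O:5]`, an aldehyde whose formyl carbon C4 carries H4 and O5 and is bonded to the methylene carbon C3. C3 in turn is bonded to C9, which bears a methyl group, a cyano group and H9. The product side holds three molecules: `[C-:4]#[O+:5]`, `[CH2:3]=[C:9](C)C#N` and `[H][H]`. Read off the drawings, C4-H4 breaks, C9-H9 breaks and C3-C4 breaks, while H9-H4 forms, C9-C3 rises to a double bond and C4-O5 rises to a triple bond. The reacting atoms H4, C4, C3, C9 and H9 form a ring of five atoms at the transition state.

On the barrier, the forecaster reasoned that two hydrogen atoms would have to approach each other in a small ring while a carbon-carbon bond is stretched as well. It expected eliminations of dihydrogen of this kind to be costly. The forecaster thought that two features should help. It reasoned that the cyano group would make H9 somewhat acidic and that the formyl H4 would be hydridic, so that the pair should be matched in polarity. It also expected the tertiary bond C9-H9 to be weakened by the cyano and methyl groups. The forecaster assumed that a pure functional with a small basis would tend to give low barriers, and it guessed a value toward the bottom of its range. On geometry, the forecaster pictured the formyl group as departing substantially, so that C3-C4 should be strongly stretched. It reasoned that the detaching formyl unit would hand its hydrogen to H9, so that C4-H4 should be lengthened but not broken. On the look of the transition state, the forecaster argued that advanced heavy-atom cleavage and partial hydrogen transfer, with a high barrier expected on both sides, should give an intermediate geometry. It guessed a central position.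

The energies at B97-D3/def2-mSVP are enthalpies in the gas phase, each side as the set optimised it, the molecules of a side together as one complex: the energies and the saddle point come from the data set of Grambow, Pattanaik and Green, which checked that the motion of the imaginary mode fits the bonds that change and reports no path followed down from the saddle point. Ours, at B3LYP-D3(BJ)/def2-SVP on the set's geometries, are the bond orders (Wiberg, IAO basis), the IAO charges and any energy named at that level.

The formyl bond to hydrogen comes up at once. The optimised structures show C4-H4 measuring 1.12 Å in the reactant and C4-H4 measuring 1.73 Å at the transition state; the forecast of 1.35 Å for C4-H4 is 0.38 Å shorter than the calculated value. The carbon-carbon bond to the formyl group is next, with C3-C4 measuring 1.52 Å in the reactant and C3-C4 measuring 1.84 Å at the transition state. Here the forecast of 2.10 Å for C3-C4 is 0.26 Å longer than the calculated value. The remaining two distances in the ring are C9-H9 measuring 1.79 Å and H9-H4 measuring 0.83 Å, the dihydrogen contact to be set beside H9-H4 measuring 0.75 Å in the products' complex.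

The bond orders describe the same picture in another measure. The calculation finds a bond order of 0.23 for C4-H4 at the transition state and a bond order of 0.59 for C3-C4. Expressed as shares, C4-H4 has made 75% of its change in bond order, and C3-C4 has made 42% of its change in bond order. For the other two bonds, C9-H9 has made 77% of its change in bond order, and H9-H4 has made 70% of its change in bond order. On average the four forming and breaking bonds stand at 66% of their change in bond order. As to where the saddle point stands between the two sides, the blind forecast that the transition state would be central does not hold: this is a late transition state.

The energies remain. The step comes with a 27.2 kcal/mol reaction energy. The way back has a reverse barrier of 29.7 kcal/mol above the products' complex. In the forward direction the computed saddle point gives a barrier of 56.9 kcal/mol above the reactant, and the blind forecast of 78.0 kcal/mol for the barrier lies 21.1 kcal/mol over the calculated value.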